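The bond to make in `CC(C)[C@@H:6]1[CH:7]=[CH:4][CH:1]=[CH:8]1>>CC(C)[C:6]1=[CH:7][CH:4]=[CH:1][CH2:8]1` is H6-C8, and the bond to break is H6-C6. That is one bond formed and one broken, both to the same hydrogen, H6.

Start from the reactant, `CC(C)[CH:6]1[CH:7]=[CH:4][CH:1]=[CH:8]1`. It is a five-membered carbon ring with the atoms in the order C6, C7, C4, C1, C8, and C8 is bonded back to C6. C6 is the one saturated ring carbon: it carries the isopropyl group and H6. The other four ring carbons make up the diene, with double bonds at C7-C4 and C1-C8 and a single bond at C4-C1 between them.

Now the product, `CC(C)[C:6]1=[CH:7][CH:4]=[CH:1][CH2:8]1`. The ring is still five carbons in the same order, and the isopropyl group is still on C6. The former H6 is now on C8, which has become the saturated ring carbon, with two hydrogens on it. C6 has no hydrogen left and carries the isopropyl group on a double bond.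

C6 and C8 are direct neighbours in the ring, so H6 has to go across one ring bond, from one carbon to the next, and no carbon-carbon bond is made or broken. The double bonds have to shift to make up for it. C6-C7 rises to a double bond, C7-C4 drops to a single bond, C4-C1 rises to a double bond, and C1-C8 drops to a single bond. The two structures are isomers with the same carbon skeleton, and the isopropyl group goes from a saturated ring carbon to a double-bond carbon.

How high is the pass that H6 has to cross on the way from C6 to C8?

Each number in a solvent rests on single points at the gas-phase geometries, in electronic energy at B3LYP-D3(BJ)/def2-SVP, and is set against the gas phase; the barrier is counted from the minimum at the reactant end of the path; up to 0.5 kcal/mol counts as about the same. In the calculation, the hydrogen shift from C6 to C8 has a barrier of 24.5 kcal/mol in the gas phase. In acetonitrile the conductor-like model lowers the barrier by 1.0 kcal/mol and SMD lowers it by 1.6 kcal/mol. In toluene the conductor-like model lowers the barrier by 0.5 kcal/mol and SMD lowers it by 0.9 kcal/mol: the first counts as about the same as in the gas phase. Acetonitrile and toluene leave the barrier about where the other does, 0.5 kcal/mol apart, both in the conductor-like model. Charges are IAO charges. The named atoms are the ring carbons C6, C7, C4, C1 and C8 and the hydrogen H6, and the bonds that change at them are H6-C8, H6-C6, C6-C7, C4-C1, C7-C4 and C1-C8. At the transition state the named atoms bear 0.21 e more charge, signs aside, than at the reactant end of the path. In every 100 steps computed alike whose named atoms bear over 0.10 e more charge, signs aside, at the transition state, acetonitrile in the conductor-like model lowers the barrier in 73, raises it in 7 and leaves it about the same in 20: this step belongs to the 73 with the lower barrier; in SMD acetonitrile lowers this step's barrier.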